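How far does the barrier of the step `C=[C:8]=[N:5][C:4](=O)[N:9](C)C>>C=[C:8]([N:5]=[C:4]=O)[N:9](C)C` differ between two kinds of calculation on one set of geometries, where does it stand among the steps of its class, and what allowance carries over to a next step of that class? The reactant is a ketenimine whose nitrogen, N5, carries a dimethylcarbamoyl group. C8, the central carbon of the ketenimine, bears a terminal methylene through a double bond and is doubly bonded to N5. C4 is the carbonyl carbon of the dimethylcarbamoyl group and bears the oxygen, N5 and N9. N9 carries two methyl groups. The class of this step gathers steps that start from one molecule, drawn from a public data set and recomputed alike, in each of which, as here, a carbon-nitrogen bond forms, a carbon-nitrogen bond breaks, a carbon-nitrogen single bond becomes a double bond and a carbon-nitrogen double bond becomes a single bond. Of a structure only the changing bonds, and which of them have an atom in common, decide on membership; 10 non-hydrogen atoms is the largest member's size. In this step the dimethylamino group passes from C4 to C8. The N9-C4 bond breaks, and N9-C8 is the new bond. C8-N5 drops to a single bond, and N5-C4 rises to a double bond. The reacting atoms C8, N5, C4 and N9 form a ring of four atoms at the saddle point. What is new in the product is an isocyanate group, made up of N5, C4 and the oxygen, on an alkene carbon C8 that now bears N9 with its two methyl groups. Counted from the minimum at the reactant end of the path: electronic energies, gas phase, geometries from B3LYP-D3(BJ)/def2-SVP throughout. -0.7 kcal/mol: by so much this step's barrier moves from B3LYP-D3(BJ)/def2-SVP, 35.3 kcal/mol, to ωB97M-V/def2-TZVP, 34.6 kcal/mol. That move has a median of -1.3 kcal/mol in its class (116 steps computed alike) and runs from -3.4 kcal/mol to +0.4 kcal/mol in eight of ten: this step lies inside that span. Here the allowance outweighs the class's median move, -1.3 kcal/mol; what carries over to a next step computed alike is the barrier at B3LYP-D3(BJ)/def2-SVP plus the class's median, with an allowance of 2.1 kcal/mol, as an estimate of the barrier at ωB97M-V/def2-TZVP: the sum lay that near in eight of ten or more of the steps counted. If nothing is added, this step's barrier at B3LYP-D3(BJ)/def2-SVP is 0.7 kcal/mol off the one at ωB97M-V/def2-TZVP; the class's median added gives a sum of 34.0 kcal/mol, 0.6 kcal/mol away: within the allowance. This step is one of the 116 steps counted.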